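`CS[C@@H]1C[C@:2]2(C)[N:4]=[CH:8][C@H:6]1[N:5]=[N:7]2>>CS[C@@H]1C[C:2](C)=[N:4][CH:8]=[CH:6]1.[N:5]#[N:7]`

`CS[C@@H]1C[C@:2]2(c3ccccc3)[N:4]=[CH:8][C@H:6]1[N:5]=[N:7]2>>CS[C@@H]1C[C:2](c2ccccc2)=[N:4][CH:8]=[CH:6]1.[N:5]#[N:7]`

The two reactions drawn here belong to one class: read from left to right, each is a retro-Diels-Alder loss of dinitrogen from the bridged adduct of an azine and an alkene or allene.

The single change between the two structures is the group on C2: a methyl group in the methyl member, a phenyl group in the phenyl member. Apart from that group, the two reactants are drawn alike. Each reactant is a bridged bicycle, and every ring in it is six-membered. C2 and C6 are its bridgeheads. They are linked through N4 and C8, which share a double bond, through N7 and N5, which share a double bond as well, and through two unlabelled carbons: a methylene next to C2 and a ring carbon next to C6 that bears the methylthio group. In both reactions two bonds break, C2-N7 and N5-C6. N7-N5 rises to a triple bond, and this pair of nitrogen atoms leaves as dinitrogen. In the remaining ring, C2-N4 rises to a double bond, C8-N4 drops to a single bond, and C6-C8 rises to a double bond. The varied group stands directly on C2, one end of the breaking bond C2-N7. The products of each member are dinitrogen and a six-membered ring with one nitrogen atom, which keeps the methylthio group and the group that varies.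

Which barrier is the lower is said only for gaps over 1.0 kcal/mol; either member's barrier starts from the reactant at its lowest located minimum; every barrier below is an electronic energy in the gas phase; the energies at both levels rest on the geometries optimised at B3LYP-D3(BJ)/def2-SVP. For the methyl member the barrier at B3LYP-D3(BJ)/def2-SVP is 6.0 kcal/mol, for the phenyl member it is 5.3 kcal/mol, a gap of 0.7 kcal/mol: too close to call. At B3LYP-D3(BJ)/def2-TZVP the calculation gives 5.0 kcal/mol for the methyl member and 3.9 kcal/mol for the phenyl member: the two lie 1.1 kcal/mol apart, and the phenyl member has the lower barrier. With the change of level the methyl member's barrier moves by -1.0 kcal/mol and the phenyl member's by -1.4 kcal/mol; taken as the phenyl member's barrier less the methyl member's, the gap is -0.7 kcal/mol at B3LYP-D3(BJ)/def2-SVP and -1.1 kcal/mol at B3LYP-D3(BJ)/def2-TZVP, a move of 0.4 kcal/mol. Over 416 counted pairs, made of 385 reactions of this class, a single barrier moves by a median of 1.3 kcal/mol, the gap of a pair by a median of 0.1 kcal/mol, signs left aside; eight of ten gaps stay within 0.3 kcal/mol; taken over the 71 pairs whose gap is called at B3LYP-D3(BJ)/def2-SVP: the same order at B3LYP-D3(BJ)/def2-TZVP in 55, the other order in none, too close to call in 16; this pair is among those counted. With a further pair of the class in view, the gap at B3LYP-D3(BJ)/def2-TZVP is estimated as the gap at B3LYP-D3(BJ)/def2-SVP, plus or minus 0.3 kcal/mol in eight cases of ten; the barriers themselves move at least twice as far: 1.3 kcal/mol in the median against 0.1 kcal/mol; these numbers are on the change of level alone, not on how true either level is. The gap of this pair moves by 0.4 kcal/mol, which lies beyond the 0.3 kcal/mol that covers eight cases of ten; at B3LYP-D3(BJ)/def2-SVP the two are too close to call; at B3LYP-D3(BJ)/def2-TZVP the phenyl member has the lower barrier.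

How often such an estimate holds was counted on some computed cases of the class; for further cases it may hold less often.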